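`C[N+:4](C)([O-:3])[CH2:2][CH2:8]C=O`

Three bonds need your attention, H8-O3, H8-C8 and C2-N4, in this reaction: `C[N+:4](C)([O-:3])[CH2:2][CH2:8]C=O>>C[N:4](C)[OH:3].O=C[CH:8]=[CH2:2]`. The step drawn here, read from left to right, is a Cope elimination. What stands on the left? One molecule, an amine oxide with an aldehyde group at the end of its carbon chain: `C[N+:4](C)([O-:3])[CH2:2][CH2:8]C=O`. And on the right? Two molecules: dimethylhydroxylamine, `C[N:4](C)[OH:3]`, and acrolein, `[CH2:2]=[CH:8]C=O`. Which bond is new on the product side? H8-O3 forms, and O3 is now the oxygen of a hydroxyl group. Which bonds are gone? H8-C8 breaks, and C2-N4 breaks, which parts the nitrogen from the carbon chain. What becomes of the two carbons that lose those bonds? C8-C2 rises to a double bond, and C2 is now the methylene end of acrolein. What sits at the reacting atoms? On the left, N4 carries a formal positive charge and two methyl groups, O3 carries a formal negative charge, and C8 carries the aldehyde group. On the right, you find no formal charge on N4 or O3.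

Both reaction energies are taken between the separate, relaxed molecules of the two sides, the reactant side's energy being taken off the product side's; the class is one in which one molecule becomes two; everything here is at B3LYP-D3(BJ)/def2-SVP in the gas phase, the geometries and harmonic frequencies too. A correction of -3.6 kcal/mol leads from this step's reaction energy of 6.6 kcal/mol in electronic energy to 3.0 kcal/mol with zero-point energy. The correction is a change in zero-point energy, the energy that every vibration keeps even at absolute zero: where one molecule splits, some of its vibrations turn into translation and rotation of the two parts, which takes from the product side's zero-point energy. Over all 8,144 computed steps in which one molecule becomes two, whatever their class, none larger than 24 non-hydrogen atoms, the corrections centre on a median of -3.8 kcal/mol, with four in five between -5.0 kcal/mol and -2.4 kcal/mol; for any such step of a class not counted here: take 3.8 kcal/mol off its electronic reaction energy; margin 1.4 kcal/mol. The 66 steps counted for this class have their median correction at -4.0 kcal/mol, and four in five of the corrections lie between -4.3 kcal/mol and -3.6 kcal/mol; this step lies at the upper end of that range. On a further step of the class the estimate of the reaction energy with zero-point energy is its electronic reaction energy less 4.0 kcal/mol, give or take 0.4 kcal/mol (how far that range reaches from its median); it is the correction's spread that the margin measures: how accurate the reaction energy is at this level is another matter. This step by the coarser rule: 2.8 kcal/mol, against 3.0 kcal/mol from the calculation, a gap of 0.2 kcal/mol, inside that rule's margin of 1.4 kcal/mol. Worked with the class's median, 6.6 kcal/mol less 4.0 kcal/mol comes to 2.6 kcal/mol, 0.4 kcal/mol from the computed 3.0 kcal/mol, inside the class's margin of 0.4 kcal/mol; of the two the rule by the count of molecules lands nearer.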